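`C[CH2:1][C@@H:9](CC(F)(F)F)[N+:8](C)(C)[O-:3]`

How do I follow this reaction from its reactant to its two products, one bond at a time?

The bonds to make and break are H1-O3, H1-C1 and C9-N8, and the labels in `C[CH2:1][C@@H:9](CC(F)(F)F)[N+:8](C)(C)[O-:3]>>C/[CH:1]=[CH:9]/CC(F)(F)F.C[N:8](C)[OH:3]` let you find each of them. H1-O3 is the new bond, while H1-C1 and C9-N8 break.

Take the left side slowly. N8 carries a positive formal charge and O3 a negative one, and N8 holds two methyl groups besides O3 and C9. C9 bears one hydrogen, C1, and a methylene group with a trifluoromethyl group on it. C1 carries H1, one more hydrogen and a methyl group.

Now the right side, where two molecules stand. The first is `C/[CH:1]=[CH:9]/CC(F)(F)F`, and in it C1-C9 rises to a double bond. The second is `C[N:8](C)[OH:3]`, in which N8 keeps O3 and its two methyl groups, and O3 holds the former H1. Both formal charges are gone on this side.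

The step drawn here, read from left to right, is a Cope elimination.

Let us walk along the path with numbers in hand. Here the level is B3LYP-D3(BJ)/def2-SVP in the gas phase, energies are told in electronic energy and a barrier is measured from the minimum at the reactant end of the path, save where something else is named. Bond orders are Wiberg bond orders in the IAO basis and charges are IAO charges. The path runs in one stage.

Look at the atoms around H1, and at C9-N8: 1% into the stretch of the path in which the bonds change, the electronic energy at B3LYP-D3(BJ)/def2-SVP in the gas phase stands at 5.0 kcal/mol above the minimum at the reactant end of the path; H1-O3 is 2.03 Å long (bond order 0.04), H1-C1 is 1.10 Å long (0.89), C9-N8 is 1.64 Å long (0.81).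

Where does the transition state lie? 61% of the stretch of the path in which the bonds change lies before the transition state.

What do H1-O3, H1-C1 and C9-N8 look like at that saddle point? 61% into the stretch of the path in which the bonds change, the electronic energy at B3LYP-D3(BJ)/def2-SVP in the gas phase stands at 15.1 kcal/mol above the minimum at the reactant end of the path; H1-O3 is 1.30 Å long (bond order 0.39), H1-C1 is 1.30 Å long (0.49), C9-N8 is 2.14 Å long (0.37).

How high is the barrier? The calculation puts it at a barrier of 15.1 kcal/mol at B3LYP-D3(BJ)/def2-SVP in the gas phase, in electronic energy, above the minimum at the reactant end of the path. Beside it stands a barrier of 25.2 kcal/mol at ωB97M-V/def2-TZVP//B3LYP-D3(BJ)/def2-SVP in the gas phase, in electronic energy, above the minimum at the reactant end of the path.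

How far have the three forming and breaking bonds come at the saddle point? Early or late is judged here by the bond orders: on average the three forming and breaking bonds have come 51% of their way at the transition state (early under 40%, late over 60%), which makes it central; the place on the way, in per cent of the stretch, is a second measure.

Do H1-C1 and H1-O3 change together, or one after the other? Along the path H1-C1 and H1-O3 change together.

At which place on the path does each bond reach its midpoint? H1-O3 is half changed at 62% of the stretch of the path in which the bonds change, and H1-C1 is half changed at 62% of that stretch. For the remaining bond, C9-N8 is half changed at 58% of that stretch.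

Now look beyond the saddle point, at H1 and the bond C9-N8: 76% into the stretch of the path in which the bonds change, the electronic energy at B3LYP-D3(BJ)/def2-SVP in the gas phase stands at 5.9 kcal/mol above the minimum at the reactant end of the path; H1-O3 is 1.00 Å long (bond order 0.74), H1-C1 is 1.76 Å long (0.11), C9-N8 is 2.30 Å long (0.15).

The path goes on beyond the point at 76% of that stretch: the energy there is still 13.5 kcal/mol above the minimum at the product end of the path. The calculation gives a reaction energy of -7.6 kcal/mol at B3LYP-D3(BJ)/def2-SVP in the gas phase, in electronic energy, between the minima at the two ends of the path.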